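Which bonds have to be made and which broken here? Take the reaction as drawn, with labels on the reacting atoms: `C[C:9]#[N+:3][C-:8](c1cccc(Cl)c1)[CH:1]=[CH2:5]>>C[C:9]1=[N:3][C:8](c2cccc(Cl)c2)=[CH:1][CH2:5]1`. As drawn, from left to right, this step is a 1,5-electrocyclisation of a C-vinyl nitrile ylide.

On the left you have an open chain: C9 is triply bonded to N3, N3 is singly bonded to C8, C8 is singly bonded to C1, and C1 is doubly bonded to C5. N3 bears a formal positive charge and C8 a formal negative charge. On the right you have a neutral ring of five atoms, four carbons and one nitrogen, with no formal charge anywhere. What is new on the product side? One bond: C9-C5 forms and closes the ring. What is gone? No pair of bonded atoms comes apart; what disappears is bond multiplicity. C9-N3 goes from a triple bond to a double bond. C1-C5 drops to a single bond, and C8-C1 rises to a double bond. And what sits at the reacting atoms? C9 carries a methyl group. C8 carries a phenyl ring with a chlorine meta to the point of attachment. C1 carries one hydrogen, and C5 is a methylene end on the left and a ring methylene on the right.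

Both levels are run on one set of geometries, from B3LYP-D3(BJ)/def2-SVP; all energies are electronic energies in the gas phase; each reaction energy is taken between the reactant and the product, each at its lowest located minimum. At B3LYP-D3(BJ)/def2-SVP this step's reaction energy is -42.9 kcal/mol; at B3LYP-D3(BJ)/def2-TZVP it is -41.7 kcal/mol: the reaction energy shifts by +1.2 kcal/mol. In this class, with 99 steps counted, the median shift is +1.2 kcal/mol and eight of ten fall between +0.6 kcal/mol and +1.9 kcal/mol; this step is among those counted and lies inside that span. On a further step of the class, the estimate of the reaction energy at B3LYP-D3(BJ)/def2-TZVP is the value at B3LYP-D3(BJ)/def2-SVP plus 1.2 kcal/mol, give or take 0.7 kcal/mol, as far as that span reaches from the median; that margin is on the change of level alone. Worked on this step, -42.9 kcal/mol plus 1.2 kcal/mol makes -41.7 kcal/mol: the value at B3LYP-D3(BJ)/def2-TZVP, to the tenth. On the same geometries the more reliable ωB97M-V/def2-TZVP gives this step a reaction energy of -52.2 kcal/mol.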